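Start with what sits on the reacting carbons of `CC(C)[C:8]([CH2:1][CH2:4][CH:7]=[CH2:9])=[CH2:6]`. C8 carries the isopropyl group and is joined to the methylene ends C6 and C1. C7 bears only hydrogen and stands between C4 and the terminal C9. Every other reacting carbon is a plain methylene. In the step the bond C4-C1 breaks and the bond C9-C6 forms. C9-C7 drops to a single bond, and so does C8-C6. C7-C4 rises to a double bond, as does C1-C8. The six reacting atoms form a ring at the transition state, and its shape is a chair. The product `CC(C)[C:8](=[CH2:1])[CH2:6][CH2:9][CH:7]=[CH2:4]` is the same compound as the starting diene, with the isopropyl group again on C8.

From the structures alone, the forecaster reasoned that an alkyl group on C8 should stabilise the transition state slightly. It thought that this group would not get in the way when C9 and C6 approach. The forecaster expected the chain to have to twist out of its extended form, which should add a small amount to the climb. The forecaster argued that a product identical to the reactant should leave the two sides level in energy.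

Now the energies need a convention: unless something else is named, an energy here is an electronic energy at ωB97M-V/def2-TZVP on geometries from B3LYP-D3(BJ)/def2-SVP in the gas phase, and a barrier is counted from the reactant at its lowest located minimum. For the height of the saddle point, the blind forecast of 34.0 kcal/mol for the barrier in electronic energy above the reactant at its lowest located minimum at ωB97M-V/def2-TZVP//B3LYP-D3(BJ)/def2-SVP in the gas phase came out 5.1 kcal/mol too low. For the balance between the two sides, the blind forecast of 0.0 kcal/mol for the reaction energy in electronic energy between the separate, relaxed molecules of the two sides at ωB97M-V/def2-TZVP//B3LYP-D3(BJ)/def2-SVP in the gas phase came out 0.6 kcal/mol too low, which counts as a hit.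

What do other levels make of this one geometry? The calculation finds that the same saddle point gives a barrier in electronic energy above the reactant at its lowest located minimum in the gas phase of 33.2 kcal/mol at B3LYP-D3(BJ)/def2-SVP, 36.5 kcal/mol at M06-2X/6-311+G(d,p), 34.5 kcal/mol at PBE0-D3(BJ)/def2-SVP, 39.1 kcal/mol at ωB97X-D/def2-TZVP and 39.1 kcal/mol at ωB97M-V/def2-TZVP. Against the geometry's own level, going from B3LYP-D3(BJ)/def2-SVP to PBE0-D3(BJ)/def2-SVP//B3LYP-D3(BJ)/def2-SVP, in electronic energy in the gas phase, raises the barrier by 1.3 kcal/mol. Next, going from B3LYP-D3(BJ)/def2-SVP to M06-2X/6-311+G(d,p)//B3LYP-D3(BJ)/def2-SVP, in electronic energy in the gas phase, raises the barrier by 3.3 kcal/mol. Then, going from B3LYP-D3(BJ)/def2-SVP to ωB97X-D/def2-TZVP//B3LYP-D3(BJ)/def2-SVP, in electronic energy in the gas phase, raises the barrier by 5.9 kcal/mol.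

The solvent models come at the end. For toluene, going from the gas phase to a conductor-like polarizable continuum model of toluene at B3LYP-D3(BJ)/def2-SVP, in electronic energy, moves the barrier by 0.2 kcal/mol, which counts as about the same, and going from the gas phase to the SMD (solvation model based on density) continuum model of toluene at B3LYP-D3(BJ)/def2-SVP, in electronic energy, moves the barrier by 0.1 kcal/mol, which counts as about the same. For acetonitrile, going from the gas phase to a conductor-like polarizable continuum model of acetonitrile at B3LYP-D3(BJ)/def2-SVP, in electronic energy, moves the barrier by 0.4 kcal/mol, which counts as about the same, and going from the gas phase to the SMD (solvation model based on density) continuum model of acetonitrile at B3LYP-D3(BJ)/def2-SVP, in electronic energy, moves the barrier by 0.3 kcal/mol, which counts as about the same.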